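Note to self on `C[C:9]1=[C:6](N)C[N:3](C)[C:8]1=[O:5]>>C[C:9](=[C:8]=[O:5])[C:6]1(N)C[N:3]1C`. On seeing the structures, the forecaster thought of a ring contraction in which nitrogen slides from one carbon to another. The forecaster pictured the nitrogen lone pair being handed to the amino-bearing carbon while the amide bond stretches, and it reasoned that the electrons of the ring double bond would shift toward the carbonyl carbon to build the cumulated unit.

What the drawing itself says: the reactant `C[C:9]1=[C:6](N)C[N:3](C)[C:8]1=[O:5]` is a lactam ring carrying a methyl group on C9, an amino group on C6 and a methyl group on N3. In the product `C[C:9](=[C:8]=[O:5])[C:6]1(N)C[N:3]1C` the bond N3-C6 forms, which closes a three-membered ring. The bond N3-C8 breaks. C6-C9 drops to a single bond, and C8-C9 rises to a double bond, so that C8 ends up doubly bonded on both sides. The reacting atoms N3, C6, C9 and C8 make a ring of four atoms at the saddle point.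

On the cost, the forecaster reasoned that the stabilisation of the amide would be given up. It thought that the conjugation of the ring double bond with the carbonyl group would go as well. The forecaster argued that a three-membered ring and a ketene would both be expensive to make, and it judged that the amino group on C6 could not pay for these losses. From there the forecaster expected a climb above what pericyclic steps usually ask. The forecaster inferred that the saddle point should look like the product side, and it pictured nitrogen bridging the two carbons unevenly, with the new bond expected to be already short and the old one stretched.

Now the geometry of the saddle point. The calculation gives N3-C6 at 1.71 Å and N3-C8 at 1.80 Å at the transition state, with a single imaginary frequency of 363i cm-1. For reference, the ends of the path show N3-C8 at 1.39 Å at the reactant end of the path and N3-C6 at 1.47 Å at the product end of the path. As for the course of events, along the path the bonds change in one stage, and along the path N3-C6 and N3-C8 change together.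

For the bookkeeping of bonds, charges are IAO charges and bond orders are Wiberg bond orders in the IAO basis, at B3LYP-D3(BJ)/def2-SVP. The calculation puts an N3-C6 bond order of 0.60 at the transition state next to an N3-C8 bond order of 0.51. On the average of the pair, the two forming and breaking bonds have made 61% of their change in bond order on average. The carbon skeleton has a C6-C9 bond order of 1.01 and a C8-C9 bond order of 1.48.

Then the energies, with the convention stated once: what follows is electronic energy at ωB97M-V/def2-TZVP on geometries from B3LYP-D3(BJ)/def2-SVP in the gas phase wherever nothing else is named, with each barrier counted from the minimum at the reactant end of the path. The calculation gives a 73.9 kcal/mol barrier in electronic energy above the minimum at the reactant end of the path at ωB97M-V/def2-TZVP//B3LYP-D3(BJ)/def2-SVP in the gas phase. Between the two minima it gives a reaction energy of 58.2 kcal/mol in electronic energy between the minima at the two ends of the path at ωB97M-V/def2-TZVP//B3LYP-D3(BJ)/def2-SVP in the gas phase.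

Item by item. On the barrier: the blind forecast of 52.0 kcal/mol for the barrier in electronic energy above the minimum at the reactant end of the path at ωB97M-V/def2-TZVP//B3LYP-D3(BJ)/def2-SVP in the gas phase came out 21.9 kcal/mol too low. On the position of the saddle point: the blind forecast that the transition state would be late holds: this is a late transition state. On the bond being made: the blind forecast of 1.80 Å for N3-C6 at the transition state came out 0.09 Å too long, which counts as a hit. On the bond being given up: the forecast of 1.90 Å for N3-C8 came out 0.10 Å too long, which counts as a hit.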